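Which bonds have to be made and broken in `C=CC[N+:1](=[CH2:9])[O-:4].C[C:8]([N+](=O)[O-])=[CH2:5]>>C=CC[N:1]1[CH2:9][CH2:5][C@:8](C)([N+](=O)[O-])[O:4]1`?

C9-C5 and O4-C8 are the two bonds to make, and no atom pair of the left side comes apart. As drawn, from left to right, this step is a 1,3-dipolar cycloaddition of a nitrone to an alkene. On the left stand two molecules. In the nitrone `C=CC[N+:1](=[CH2:9])[O-:4]`, N1 carries a positive charge, an allyl group, a double bond to the methylene carbon C9 and a single bond to O4, which carries the negative charge. The alkene `[CH2:5]=[C:8](C)[N+](=O)[O-]` has a methylene end, C5, double-bonded to C8, and C8 also bears a methyl group and a nitro group. On the right stands one molecule, `C=CC[N:1]1[CH2:9][CH2:5][C@:8](C)([N+](=O)[O-])[O:4]1`, with no formal charge on N1 or O4. Its ring has five atoms, running N1, C9, C5, C8, O4. C9-N1 drops to a single bond, and C5-C8 drops to a single bond. C8 now has four different substituents: O4, C5, the methyl group and the nitro group, and the drawing gives it a defined configuration.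

By reaction energy is meant the difference between the separate, relaxed molecules of the two sides; the comparison is of electronic energies in the gas phase; the geometries come from B3LYP-D3(BJ)/def2-SVP and stay the same at both levels. This step's reaction energy is -39.4 kcal/mol at M06-2X/def2-TZVP and -40.9 kcal/mol at ωB97M-V/def2-TZVP: the reaction energy shifts by -1.5 kcal/mol. For this class (482 counted steps), the same change of level shifts the reaction energy by -1.6 kcal/mol in the median, by -2.5 kcal/mol to -0.8 kcal/mol in eight of ten; among those counted, this step lies inside that span. For a further step in this class, its reaction energy at M06-2X/def2-TZVP less 1.6 kcal/mol stands for the one at ωB97M-V/def2-TZVP, allowing 0.9 kcal/mol, that span's farthest reach from its median; what the margin covers is the shift's spread among the counted steps, not the error of either level. Worked on this step, -39.4 kcal/mol less 1.6 kcal/mol makes -41.0 kcal/mol, where ωB97M-V/def2-TZVP gives -40.9 kcal/mol, a gap of 0.1 kcal/mol, inside the margin.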